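`C[N-:2][N+:5]#[C:3]c1cccc(C#N)c1.C1C[C:4](=[O:8])C1`

Five atoms form the ring in which the bonds change: N2, N5 and C3 on one partner, O8 and C4 on the other. A sceptic asks to see them drawn: `C[N-:2][N+:5]#[C:3]c1cccc(C#N)c1.C1C[C:4](=[O:8])C1>>C[N:2]1[N:5]=[C:3](c2cccc(C#N)c2)[O:8][C:4]12CCC2`.

The step drawn here, read from left to right, is a 1,3-dipolar cycloaddition of a nitrile imine to a carbonyl group.

Take the left side atom by atom. In `C[N-:2][N+:5]#[C:3]c1cccc(C#N)c1` N2 carries the methyl group and the negative charge, N5 carries the positive charge, and N5 is triple-bonded to C3, which holds a benzene ring with a cyano group on it. The other partner, `[O:8]=[C:4]1CCC1`, is a ring of four carbon atoms. One of those carbons is C4, double-bonded to O8. Now the right side, `C[N:2]1[N:5]=[C:3](c2cccc(C#N)c2)[O:8][C:4]12CCC2`. Two bonds form, C3-O8 and N2-C4, and each joins one partner to the other, so a ring closes through N2, N5, C3, O8 and C4. As drawn, O8-C4 drops to a single bond, and C3-N5 stands as a double bond in that ring. C4 ends up in two rings, the new one and the old carbon ring.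

So much anyone can check with a pencil. The rest has to come from the calculation, and its terms need stating. The charges are IAO charges and the bond orders are of Wiberg's kind, in the IAO basis. Unless something else is named, an energy here is an electronic energy at B3LYP-D3(BJ)/def2-SVP in the gas phase and a barrier is counted from the complex of the two partners.

Where along the path does the transition state lie? 42% of the stretch of the path in which the bonds change lies before the transition state. And how far have the bond changes come there? Judged by how far the bond changes have come at the transition state, 27% on average (under 40% early, over 60% late), the transition state is early; the per cent of the stretch says where it lies on the way, which is another measure. Percentages alone persuade nobody: how long are C3-O8 and N2-C4 at that saddle point? 42% into the stretch of the path in which the bonds change, the electronic energy at B3LYP-D3(BJ)/def2-SVP in the gas phase stands at 12.7 kcal/mol above the complex of the two partners; C3-O8 is 2.09 Å long (bond order 0.24), N2-C4 is 2.17 Å long (0.31).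

How high is the barrier, and does it stay put under a second method? The calculation gives a 12.7 kcal/mol barrier above the complex of the two partners, in electronic energy at B3LYP-D3(BJ)/def2-SVP in the gas phase. Right beside it stands a 13.1 kcal/mol barrier above the complex of the two partners, in electronic energy at ωB97M-V/def2-TZVP//B3LYP-D3(BJ)/def2-SVP in the gas phase. The path has a single stage.

Have C3-O8 and N2-C4 become real bonds further along? 75% into the stretch of the path in which the bonds change, the electronic energy at B3LYP-D3(BJ)/def2-SVP in the gas phase stands at 4.3 kcal/mol below the complex of the two partners; C3-O8 is 1.70 Å long (bond order 0.72), N2-C4 is 1.82 Å long (0.71). Careful: the point at 75% of that stretch is not the path's end: its energy stands 37.6 kcal/mol above the minimum at the product end of the path. The step has a reaction energy of -41.9 kcal/mol between the minima at the two ends of the path, in electronic energy at B3LYP-D3(BJ)/def2-SVP in the gas phase.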